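`C[Si-:1](C)[S@@H+:5]CCc1ccccc1F`

Two methyl groups sit on the silicon atom Si1, and the sulfur atom S5 bonded to it bears H5 and a chain that leads to a benzene ring: `C[Si-:1](C)[S@@H+:5]CCc1ccccc1F>>C[SiH:1](C)[S:5]CCc1ccccc1F`. The step drawn here, read from left to right, is a shift of a hydrogen from sulfur to silicon in the Lewis adduct of a silylene with a single thiol molecule, the second half of the insertion into the S-H bond, computed in the gas phase. On the left, Si1 carries the formal negative charge and S5 carries the formal positive charge. These two charges stand on neighbouring atoms, and the molecule as a whole is neutral. The chain on S5 consists of two methylene groups, and a fluorine sits on the ring carbon beside the one that bears the chain. Two bonds change as drawn: S5-H5 breaks and Si1-H5 forms. H5 starts and ends on two atoms that are bonded to each other. What is new in the product is the Si1-H5 bond: Si1 now bears a hydrogen and no charge, and S5 is also without charge. Gas phase, electronic energies, barriers from the reactant at its lowest located minimum; the geometries come from B3LYP-D3(BJ)/def2-SVP. This step's barrier is 11.0 kcal/mol at B3LYP-D3(BJ)/def2-SVP and 11.7 kcal/mol at B3LYP-D3(BJ)/def2-TZVP: it moves by +0.7 kcal/mol. The median move among 141 steps of its class computed alike is +1.1 kcal/mol; eight of ten moves range from +0.3 kcal/mol to +1.5 kcal/mol: this step lies inside that span. The B3LYP-D3(BJ)/def2-TZVP barrier of a next step computed alike is estimated from its B3LYP-D3(BJ)/def2-SVP barrier by adding the class's median, and 0.8 kcal/mol is the allowance: eight of ten or more of the steps counted came within the allowance. With nothing added this step's barriers at B3LYP-D3(BJ)/def2-SVP and at B3LYP-D3(BJ)/def2-TZVP lie 0.7 kcal/mol apart; adding the median gives 12.1 kcal/mol and leaves 0.4 kcal/mol: within the allowance. This step is itself among the 141 steps counted.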